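The 4-nitrophenyl member: `C[C:8]1(C)[S:6][CH:4]=[CH:3][CH:1]=[C:7]1c1ccc([N+](=O)[O-])cc1>>C[C:8](C)=[C:7](c1ccc([N+](=O)[O-])cc1)/[CH:1]=[CH:3]\[CH:4]=[S:6]`. The hydrogen member: `C[C:8]1(C)[CH:7]=[CH:1][CH:3]=[CH:4][S:6]1>>C[C:8](C)=[CH:7]/[CH:1]=[CH:3]\[CH:4]=[S:6]`. Each of the two reactions drawn here, read from left to right, is a six-electron ring opening of a 2H-thiopyran, in which the bond from sulfur to the saturated ring carbon breaks, to an open-chain thiocarbonyl compound with a cis middle double bond.

Both reactions share the same skeleton and the same bond changes. Each starting molecule is a six-membered ring of one sulfur and five carbons, with two double bonds in the ring and two methyl groups on its one saturated carbon. Going round the ring from sulfur, S6 is bonded to C4, then come C3, C1 and C7, and C8 is bonded to both C7 and S6. C8 carries the two methyl groups. The double bonds as drawn are C3-C4 and C7-C1. One bond breaks, S6-C8, and no bond forms. As drawn, S6-C4 rises to a double bond, C8-C7 rises to a double bond and C1-C3 rises to a double bond, while C7-C1 drops to a single bond and C3-C4 drops to a single bond.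

The one change between the members is the group on C7: a 4-nitrophenyl ring in the 4-nitrophenyl member, a hydrogen atom in the hydrogen member. C7 is no end of the bond that breaks, but it is bonded directly to C8, which is one end of it. On the aryl ring, the nitro group stands opposite the carbon attached to C7. Each product is an open chain with two methyl groups at the C8 end and a thiocarbonyl group at the other end, and the group on C7 stays in place.

One set of geometries, from B3LYP-D3(BJ)/def2-SVP, serves both kinds of energy, and the harmonic frequencies come from there too; no lower barrier is named where the two lie within 1.0 kcal/mol; every barrier below is computed at B3LYP-D3(BJ)/def2-SVP in the gas phase; the zero of both barriers is the reactant at its lowest located minimum; a free energy here means 298.15 K and an ideal gas at 1 atm for every molecule. For the 4-nitrophenyl member the barrier in electronic energy is 23.8 kcal/mol, for the hydrogen member it is 22.6 kcal/mol: the two lie 1.2 kcal/mol apart, and the hydrogen member has the lower barrier. In free energy one finds a barrier of 21.3 kcal/mol for the 4-nitrophenyl member and of 21.0 kcal/mol for the hydrogen member; with 0.3 kcal/mol between the two, the barriers are too close to call. The 4-nitrophenyl member's barrier moves by -2.5 kcal/mol from electronic energy to free energy, the hydrogen member's by -1.6 kcal/mol; the gap, the hydrogen member's barrier less the 4-nitrophenyl member's, goes from -1.2 kcal/mol to -0.3 kcal/mol: a move of 0.9 kcal/mol. For the 263 pairs counted in this class, which 242 reactions make up, the same change of the kind of energy moves a barrier by 1.6 kcal/mol in the median and a pair's gap by 0.2 kcal/mol, sizes without sign; eight of ten gaps move by 0.7 kcal/mol or less; 160 of the pairs have a gap that is called in electronic energy: in free energy the order is kept in 150 of these, turned round in none and too close to call in 10; the count holds this pair too. Where a further pair of the class comes in, the gap in electronic energy stands for the gap in free energy, give or take 0.7 kcal/mol in eight cases of ten; a barrier by itself moves by 1.6 kcal/mol in the median, at least twice as far as a gap (0.2 kcal/mol); these numbers leave aside how near the harmonic treatment comes to the truth. Worked on this pair: a move of 0.9 kcal/mol, beyond the 0.7 kcal/mol that eight of ten keep; the order of the two is called in electronic energy and too close to call in free energy.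

How often such an estimate holds was counted on some computed cases of the class; for further cases it may hold less often.

Outside that comparison, on the same geometries, the more reliable ωB97M-V/def2-TZVP gives electronic barriers of 31.6 kcal/mol for the 4-nitrophenyl member and 30.9 kcal/mol for the hydrogen member.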